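`CCC[C:8]1=[C:2](Cl)[CH2:9][O:3][C:7](=O)[CH2:4]1>>CCC[C:8]([C:2](Cl)=[CH2:9])=[CH2:4].O=[C:7]=[O:3]`

`O=[C:7]1[CH2:4][C:8](c2cccc(Cl)c2)=[C:2](Cl)[CH2:9][O:3]1>>O=[C:7]=[O:3].Clc1cccc([C:8](=[CH2:4])[C:2](Cl)=[CH2:9])c1`

The pair shown is made of two reactions of a single class: from left to right as drawn, a retro-hetero-Diels-Alder loss of carbon dioxide from a 3,6-dihydro-2-pyranone to a diene each time.

The same ring stands on the left-hand side of both reactions: in the propyl member and in the 3-chlorophenyl member alike, the six ring atoms run C8, C2, C9, O3, C7, C4 and back to C8. C8 and C2 share the ring's carbon-carbon double bond, C2 carries a chlorine, C9 and C4 are methylene carbons, and C7 is the carbonyl carbon of the ester, with O3 as its ring oxygen. Each left-hand side is that one molecule. Each right-hand side has two molecules: carbon dioxide, made of C7, O3 and the carbonyl oxygen, and an open-chain diene built from C4, C8, C2 and C9.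

Two bonds break, the same two in both members: C4-C7 and C9-O3. With them the ring is gone. No pair of atoms that stands apart on the left is bonded on the right; what the right-hand side has instead are double bonds between atoms that were joined already. C4-C8 rises to a double bond, C2-C9 rises to a double bond, and O3-C7 rises to a double bond. C8-C2 drops to a single bond.

The one group that is changed stands on C8: a propyl chain in the propyl member, a 3-chlorophenyl ring in the 3-chlorophenyl member. C8 is itself an atom whose bonds change, through C4-C8 and C8-C2. The group therefore sits directly on a reacting atom, as a ring substituent on the left-hand side and on an inner carbon of the diene on the right-hand side. The chlorine of the 3-chlorophenyl ring is further off.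

Lower means further towards the negative; at 1.0 kcal/mol or less apart, two reaction energies are too close to call; one definition serves both members: right-hand side less left-hand side, taken between the separate, relaxed molecules of the two sides; the reaction energies compared are electronic ones, from the single level B3LYP-D3(BJ)/def2-SVP; reactants and products keep their gas-phase structures, and the solvent model is applied to these in a single-point calculation.

In the gas phase the reaction energy of the propyl member is 4.8 kcal/mol and that of the 3-chlorophenyl member 3.0 kcal/mol: the 3-chlorophenyl member is lower in reaction energy by 1.8 kcal/mol.

The propyl member's reaction energy in a conductor-like polarizable continuum model of acetonitrile amounts to 8.0 kcal/mol, the 3-chlorophenyl member's to 6.7 kcal/mol: a difference of 1.3 kcal/mol, and the 3-chlorophenyl member lies lower.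

The 3-chlorophenyl member's reaction energy less the propyl member's equals the energy of an exchange on paper, in which the 3-chlorophenyl member's reaction runs forwards and the propyl member's backwards.

From the gas phase to the conductor-like model of acetonitrile, +3.2 kcal/mol is the shift of the propyl member's reaction energy and +3.7 kcal/mol that of the 3-chlorophenyl member's; the difference was -1.8 kcal/mol and becomes -1.3 kcal/mol: a change of 0.5 kcal/mol.

For this class the count runs over 300 pairs, which draw on 247 reactions: the median sizes are 3.2 kcal/mol for the shift of a reaction energy and 0.5 kcal/mol for the change of a difference; in eight pairs out of ten the change stays at 1.0 kcal/mol or less; for the 215 pairs that can be ranked in the gas phase, the ranking in the conductor-like model of acetonitrile is the same in 198, reversed in 1 and too close to call in 16; this pair was itself counted.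

On a further pair from this class, take the difference in the conductor-like model of acetonitrile to be its value in the gas phase: within 1.0 kcal/mol of that value eight times out of ten; the lower member stays the lower in 198 of 215 pairs that can be ranked; one reaction energy alone shifts by 3.2 kcal/mol in the median, at least double the 0.5 kcal/mol of a difference; the 1.0 kcal/mol reflects how the differences scatter, not how accurate the continuum model is.

This pair: a change of 0.5 kcal/mol in the difference, within the 1.0 kcal/mol that covers eight pairs in ten; the 3-chlorophenyl member stays the lower member, in the gas phase and in the conductor-like model of acetonitrile.

How often such an estimate holds was counted on some computed cases of the class; for further cases it may hold less often.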